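Start with what the forecaster had in front of it: the structures, the bonds that change, the level, the medium and the question. What did it lack? Every number of the calculation. You now get the same drawing, so read it the same way.

`CC1(C)C[CH:7]([Se@@:6](C)=[O:3])[CH2:5]1>>C[Se:6][OH:3].CC1(C)C[CH:7]=[CH:5]1`

As drawn, from left to right, this step is a selenoxide syn elimination.

What stands on the left? Se6 carries a methyl group and O3, and it is joined to C7 of a four-membered ring. Next to C7 in that ring stands C5, which bears H5. The other ring neighbour of C5 is the carbon with the two methyl groups. And on the right? The ring survives with a double bond between C5 and C7, and a small molecule has split off, with Se6 holding its methyl group and O3, and O3 holding the former H5. Which bonds must change? H5-O3 forms, H5-C5 breaks and C7-Se6 breaks, while C5-C7 rises to a double bond and Se6-O3 drops to a single bond.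

So what would somebody make of this with only the drawing to go on? The forecaster reasoned that a double bond inside so small a ring would make the elimination less exothermic. It thought that this might raise the barrier. The forecaster argued that the carbon-selenium bond was weak and long. It reasoned that the oxygen on selenium was quite basic and that both features would keep the climb low. The forecaster judged that these influences would pull against each other, and it guessed a single figure for the barrier. For the moving hydrogen, the forecaster pictured H5 caught between C5 and O3 with both of its bonds stretched. It guessed a length for each. The forecaster concluded that the transition state would be central because the carbon-selenium bond was weak and the hydrogen stood midway across.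

Now turn to the calculation, and begin with the motion at the saddle point. The saddle point has a single imaginary frequency of 1184i cm-1. What moves in it? Of the stretching of the three forming and breaking bonds in the imaginary mode, H5-C5 makes up 48%, and of the stretching of the three forming and breaking bonds in the imaginary mode, H5-O3 makes up 52%. Of the stretching of the three forming and breaking bonds in the imaginary mode, C7-Se6 makes up 0%. The path runs in one stage.

Follow H5 along its way. C5 holds it at the start, with an H5-C5 distance of 1.10 Å at the reactant end of the path. The optimised structure then has an H5-C5 distance of 1.34 Å at the transition state, and the forecast of 1.35 Å for H5-C5 was 0.01 Å too long, which counts as a hit. Look at the other side of the same atom. Here the computed geometry has an H5-O3 distance of 1.27 Å, and the forecast of 1.30 Å for H5-O3 was 0.03 Å too long, which counts as a hit. For comparison, the path closes with an H5-O3 distance of 0.98 Å at the product end of the path. And the third bond? It runs from a C7-Se6 distance of 1.99 Å at the reactant end of the path to a C7-Se6 distance of 2.50 Å at the transition state.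

Bond orders are Wiberg bond orders in the IAO basis and charges are IAO charges, at B3LYP-D3(BJ)/def2-SVP. With that scale in hand, how far has each bond come? The calculation shows H5-O3 with a bond order of 0.42 at the transition state, H5-C5 with a bond order of 0.47 and C7-Se6 with a bond order of 0.42. The ring bond carries C5-C7 with a bond order of 1.33. Compare the two bonds that break: the bond order of H5-C5 at the transition state, 0.47, and that of C7-Se6, 0.42, are about the same. Set against their full change, H5-O3 stands at 50% of its change in bond order at the transition state, H5-C5 stands at 52% of its change in bond order and C7-Se6 stands at 50% of its change in bond order. For the two bonds at the moving hydrogen, at the transition state, H5-C5 and H5-O3 are about equally far along, and along the path H5-C5 and H5-O3 change together. On average the three forming and breaking bonds stand at 51% of their change in bond order at the transition state. The blind forecast that the transition state would be central holds: this is a central transition state.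

What do the charges do along the way? For selenium you have Se6 with a charge of 1.08 e at the reactant end of the path and then Se6 with a charge of 0.68 e at the transition state. Its oxygen shows O3 with a charge of -0.88 e at the reactant end of the path and then O3 with a charge of -0.71 e at the transition state. The carbon that parts from selenium shows C7 with a charge of -0.26 e at the reactant end of the path and then C7 with a charge of -0.12 e at the transition state.

That leaves the energy. Here the level is ωB97M-V/def2-TZVP//B3LYP-D3(BJ)/def2-SVP in the gas phase, energies are told in electronic energy and a barrier is measured from the reactant at its lowest located minimum, save where something else is named. What does the whole step cost? The overall balance comes to a reaction energy of 9.0 kcal/mol in electronic energy between the separate, relaxed molecules of the two sides at ωB97M-V/def2-TZVP//B3LYP-D3(BJ)/def2-SVP in the gas phase. And how high is the climb? Take the medium first. Going from the gas phase to the SMD (solvation model based on density) continuum model of acetonitrile at B3LYP-D3(BJ)/def2-SVP, in electronic energy, raises the barrier, counted from the reactant at its lowest located minimum, by 2.3 kcal/mol. Going from the gas phase to the SMD (solvation model based on density) continuum model of toluene at B3LYP-D3(BJ)/def2-SVP, in electronic energy, moves the barrier, counted from the reactant at its lowest located minimum, by 0.9 kcal/mol: the two values count as about the same. Now take the functionals and basis sets. One set of structures, the saddle point and the minima on both sides as optimised at B3LYP-D3(BJ)/def2-SVP, gives a barrier in electronic energy above the reactant at its lowest located minimum in the gas phase of 22.3 kcal/mol at B3LYP-D3(BJ)/def2-SVP, 24.7 kcal/mol at B3LYP-D3(BJ)/6-31G(d), 28.7 kcal/mol at M06-2X/def2-TZVP, 30.8 kcal/mol at ωB97X-D/def2-TZVP and 29.7 kcal/mol at ωB97M-V/def2-TZVP. The blind forecast of 23.0 kcal/mol for the barrier in electronic energy above the reactant at its lowest located minimum at ωB97M-V/def2-TZVP//B3LYP-D3(BJ)/def2-SVP in the gas phase was 6.7 kcal/mol too low.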